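The step is drawn as `C[C:8]#[N+:4][O-:1].C[C:7](c1ncco1)=[O:5]>>C[C:8]1=[N:4][O:1][C@@:7](C)(c2ncco2)[O:5]1`. On the left, C8 carries a methyl group and is triply bonded to N4, and N4 bears O1, with a formal positive charge on N4 and a formal negative charge on O1. In the other reactant, C7 carries a methyl group and an oxazole ring, attached through the ring carbon that stands between the ring nitrogen and the ring oxygen, and C7 is double-bonded to O5. Partner A is `C[C:8]#[N+:4][O-:1]`, which bears O1, N4 and C8, and partner B is `C[C:7](=[O:5])c1ncco1`, which bears O5 and C7. The step drawn here, read from left to right, is a 1,3-dipolar cycloaddition of a nitrile oxide to a carbonyl group.

Two bonds must form, C8-O5 and O1-C7, and they close a ring of O1, N4, C8, O5 and C7. In the product, O5-C7 drops to a single bond and C8-N4 is drawn as a double bond. By bond order is meant the Wiberg bond order in the IAO basis, by charge the IAO charge, at B3LYP-D3(BJ)/def2-SVP. What does the saddle point between these structures look like, and has one of the new bonds come further there?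

The saddle point, which has a single imaginary frequency of 450i cm-1, shows C8-O5 at 1.92 Å and O1-C7 at 2.18 Å at the transition state. C8-O5 has made 32% of its change in bond order, and O1-C7 has made 28% of its change in bond order. C8-O5 and O1-C7 are about equally far along at the transition state, with a synchronicity of 0.94 at the transition state. Of the bonds already present in the reactants, the optimised structure has C8-N4 with a bond order of 2.13 at the transition state, O5-C7 with a bond order of 1.50 and N4-O1 with a bond order of 1.31. This is an early transition state, and the path runs in one stage.

In which direction does electron density pass between the partners? The frontier orbitals offer two routes: the gap from the HOMO of partner A to the LUMO of partner B at B3LYP-D3(BJ)/def2-SVP, 4.9 eV, is smaller than the gap from the HOMO of partner B to the LUMO of partner A at B3LYP-D3(BJ)/def2-SVP, 8.0 eV. At the saddle point itself, partner A has given up 0.08 e of charge at the transition state, and partner B has taken up 0.08 e of charge at the transition state.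

How high is the climb to this structure, and where does the step end? The level is ωB97X-D/def2-SVP//B3LYP-D3(BJ)/def2-SVP in the gas phase and the energies are given in electronic energy, unless something else is named; a barrier is counted from the separated molecules. For the climb, the calculation places a 12.3 kcal/mol barrier in electronic energy above the separated molecules at ωB97X-D/def2-SVP//B3LYP-D3(BJ)/def2-SVP in the gas phase. The end of the step is described by a reaction energy of -35.2 kcal/mol in electronic energy between the separate, relaxed molecules of the two sides at ωB97X-D/def2-SVP//B3LYP-D3(BJ)/def2-SVP in the gas phase.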